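The groups on the reacting atoms can be read from the drawing: `COc1ccccc1C[CH:7]=[O+:2][BH3-:4]>>COc1ccccc1C[CH2:7][O:2][BH2:4]`.

The step drawn here, read from left to right, is a hydride shift from boron to carbon in the Lewis adduct of a borane and a carbonyl compound.

What does each reacting atom carry in the reactant? C7 bears one hydrogen and a methylene group, and that methylene links it to a benzene ring with a methoxy group on the neighbouring ring carbon. O2 is double-bonded to C7, bears a formal positive charge and is also bonded to B4. B4 bears a formal negative charge and three hydrogens, of which the one that moves is called H4.

Which bonds change? H4 passes from B4 to C7: B4-H4 breaks and H4-C7 forms. C7-O2 drops to a single bond.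

What do the same atoms carry in the product? C7 bears two hydrogens, the former H4 among them, beside the methylene group. O2 has single bonds to C7 and to B4, and its formal charge is gone. B4 bears two hydrogens and no formal charge.

The geometries are those optimised in the gas phase, and a solvent model enters by single-point energies on them; the zero of every barrier is the reactant at its lowest located minimum; all barriers rest on electronic energies from B3LYP-D3(BJ)/def2-SVP.

This step's barrier stands at 16.0 kcal/mol in the gas phase and at 17.6 kcal/mol in a conductor-like polarizable continuum model of toluene: the change of medium shifts the barrier by +1.6 kcal/mol.

With 257 steps of this class counted, the median of the shifts is +1.5 kcal/mol, and +1.1 kcal/mol to +1.9 kcal/mol is the span of eight in ten; this step, itself counted, lies within that span.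

If a further step of this class is in question, add 1.5 kcal/mol to the value in the gas phase, and the result estimates that step's barrier in the conductor-like model of toluene, plus or minus 0.4 kcal/mol (so far does the span reach from its median); what the margin covers is the shift's spread among the counted steps, not a model's error.

Worked through for this step, 16.0 kcal/mol plus 1.5 kcal/mol equals 17.5 kcal/mol, and the calculation in the conductor-like model of toluene has 17.6 kcal/mol; the gap, 0.1 kcal/mol, lies inside the margin; the barrier in the gas phase, left as it is, lies 1.6 kcal/mol from the value computed in the conductor-like model of toluene.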